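Which groups sit on the reacting atoms of `CC(C)(C)[C@H:1]([CH:3]=[CH2:7])[N+:6](C)(C)[O-:8]>>CC(C)(C)/[CH:1]=[CH:3]/[CH2:7][O:8][N:6](C)C`? C1 is a stereocentre and bears a tert-butyl group, one hydrogen, N6 and C3. N6 carries a formal positive charge and two methyl groups, and O8, bonded to N6, carries a formal negative charge. C3 is joined by a double bond to C7, a methylene end.

As drawn, from left to right, this step is a [2,3]-Meisenheimer rearrangement of an allylic amine oxide.

Which atoms are linked in the reactant, and which bonds change? The chain O8, N6, C1, C3, C7 has O8 at one end and C7 at the other. The C7-O8 bond forms between these two ends, and the C1-N6 bond breaks. The C3-C1 bond rises to a double bond, and the C7-C3 bond drops to a single bond.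

What is new in the product? O8 now bears C7 as well as N6, and both formal charges are gone. C1 has lost its stereocentre, and the new double bond from C1 to C3 is drawn trans.

Both barriers are electronic energies in the gas phase, counted from the reactant at its lowest located minimum, on geometries from B3LYP-D3(BJ)/def2-SVP. Between M06-2X/def2-TZVP and ωB97M-V/def2-TZVP this step's barrier moves by -0.8 kcal/mol: from 16.8 kcal/mol to 16.0 kcal/mol. Computed alike, 91 steps of its class show a median move of -1.5 kcal/mol; the middle eight tenths reach from -1.9 kcal/mol to +0.1 kcal/mol: this step lies inside that span. The class moves by -1.5 kcal/mol in the median, by less than its allowance; on a single step the median may help or not; for a next step computed alike, put the ωB97M-V/def2-TZVP barrier at the M06-2X/def2-TZVP barrier plus the class's median, allowance 1.6 kcal/mol: the sum lay that near in eight of ten or more of the steps counted. This step's own barriers, 16.8 kcal/mol at M06-2X/def2-TZVP and 16.0 kcal/mol at ωB97M-V/def2-TZVP, differ by 0.8 kcal/mol; with the median added the sum reads 15.3 kcal/mol and misses by 0.7 kcal/mol: within the allowance. This step belongs to the 91 steps counted.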